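How high is the barrier when a ruthenium hydride passes to a hindered ketone? The step in question is this one: `O=C1C[C@@H]([C@H]2COCC[C:1]2=[O:4])C(=O)N1c1ccccc1.[RuH2:3]<-1<-2(<-[C-]#[O+])<-[P](CC[NH:6]2CC[P]1(C)C)(C)C>>O=C1C[C@@H]([C@H]2COCC[C@@H:1]2[O-:4])C(=O)N1c1ccccc1.[RuH+:3]<-1<-2(<-[C-]#[O+])<-[NH:6](CC[P]2(C)C)CC[P]1(C)C`. The change drawn is a hydride transfer from ruthenium to a carbonyl carbon, which gives an ion pair. In the drawing an arrow marks a bond for which the ligand gives both electrons. The origin of both energies and geometries is OrbMol v2, a neural network potential. At the start Ru3 bears carbon monoxide and an amine pincer with two dimethylphosphino arms, and a second hydride sits on the same metal. Ru3 is bonded to N6, which carries H6. The ketone carbon C1, bonded to O4, belongs to a six-membered ring with an oxygen atom in it, and the neighbouring ring carbon bears an imide ring with a phenyl group on its nitrogen. The two molecules make up a single complex at the start. As drawn, C1-H3 forms while Ru3-H3 breaks.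

The forecaster was given the structures, the type of step, the method and a remark on the start, but no number. The forecaster judged that the two hydrides, opposite each other on the metal, made H3 very hydridic and quick to leave, with the carbon monoxide and the electron-rich phosphino arms adding to this, though it was probably mistaken about the carbon monoxide, a π acceptor that normally makes a hydride less hydridic. It reasoned that the small methyl groups on phosphorus left room at a ketone hindered by its neighbouring ring carbon. It expected N6-H6 to hold O4 by a hydrogen bond that strengthened as charge built on oxygen, and it took this outer-sphere arrangement to lower the barrier considerably, against the lost bonding to H3 and some strain at C1. For the end it weighed a charge-separated pair in the gas phase against the tight hold of N6-H6 on the alkoxide, the nearby cationic metal and the relief of the hydride-hydride opposition, and it judged the step slightly uphill. From that it expected a roughly central saddle point, perhaps slightly early in carbon-hydrogen bond formation, with C1-H3 still long and Ru3-H3 stretched only modestly.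

Turning to the calculation, the moving hydrogen H3 comes first. C1-H3 is 1.71 Å at the saddle point, and Ru3-H3 is 1.73 Å at the saddle. For C1-H3 at the saddle the guess was 1.60 Å, 0.11 Å too short, and for Ru3-H3 in the transition structure the guess was 1.84 Å, 0.11 Å too long. At the transition state the angle Ru3-H3-C1 comes to 144°. O4-C1 is 1.25 Å at the saddle point. At the transition state Ru3-N6 stands at 2.19 Å. The atoms at nitrogen and oxygen come next. O4···H6 stands at 1.93 Å at the saddle, and at the saddle point N6-H6 comes to 1.03 Å. The angle N6-H6-O4 is 156° in the transition state. Bond lengths at the start and the end are left out, as too few were checked. H6 stays on N6, and at the end it holds O4 in an ion pair, and its own move was not followed. At the end H3 still bridges to Ru3, though no bond is drawn.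

The energies remain. OrbMol v2 aims to copy ωB97M-V/def2-TZVPD, and a small network trained at that level on like steps corrected the electronic energies. The electronic energies hold no zero-point energy, and a hydrogen moves in this step. Barriers are counted from the starting minimum, as gas-phase electronic energy. The step has an activation barrier of 4.2 kcal/mol. Only one starting conformer and arrangement of the partners was followed. The guess of 9.0 kcal/mol for the barrier turned out 4.8 kcal/mol too high. The same saddle point presents a return barrier of 5.8 kcal/mol. The end lies 1.6 kcal/mol below the start, and the guess for the end minus the start, 3.0 kcal/mol, proved 4.6 kcal/mol too high. The remaining steps of the cycle were not computed.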